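How high is the barrier for this step, and how far above the start does the end lie? We begin at the board, with the drawing in front of us: `[Pd+:5]<-1([CH2:1][CH2:4]c2cccc3c2cc([nH]c3=O)-c2ccc(cc2)CN(C)C)<-[P:3](C)(C)CCC[P:2]1(C)C>>[PdH+:5]<-1<-2(<-[P:3](C)(CCC[P:2]1(C)C)C)<-[CH2:1]=[CH:4]2c1c2cc(-c3ccc(cc3)CN(C)C)[nH]c(c2ccc1)=O`. What happens here is the loss of a beta hydrogen from a cationic palladium alkyl to the metal. Arrows in the drawing mark ligand atoms that lend electrons to the metal, and arrows from neighbouring carbons stand for one side-on hold. Both energies and geometries were taken from OrbMol v2 (a neural network potential).

We read the metal first. In the starting complex Pd5 holds bis(dimethylphosphino)propane, and P2 and P3 sit with Pd5 in one chelate ring. The other carbon-bound site on the metal holds C1, a methylene carbon bonded to C4. C4 carries H4 and a bicyclic lactam, a ring with a carbonyl and a nitrogen bearing hydrogen, fused along one edge to a benzene ring. The lactam ring in turn carries a second benzene ring, with a dimethylaminomethyl group opposite its point of attachment. In the end drawing the chelate stays on the metal and the whole aromatic group stays on C4. By the drawing, Pd5-H4 forms, and C4-H4 breaks; C4 joins Pd5 as part of the bound alkene.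

What does the drawing leave open? Does H4 already touch the metal before the step begins? At the start H4 and C4 are held by Pd5 in an agostic contact, which the drawing omits. Which atoms face each other across Pd5? On Pd5, C1 lies opposite P3 at the start and the former H4 opposite P2 at the end, and no rearranged form was examined. What is the total charge, and does anything balance it? The whole holds a single positive charge in all, and no counterion was included.

Now we take the three points in turn, starting with the atoms that carry the change. C4-H4 is 1.19 Å at the outset and 1.71 Å at the top, and Pd5-C4 moves from 2.37 Å at the outset to 2.31 Å at the top. The carbon frame travels along with H4. Pd5-C1 passes from 2.04 Å through 2.16 Å at the top to 2.30 Å, and C1-C4 is 1.50 Å at the outset, 1.41 Å at the top and 1.37 Å at the finish. The phosphorus atoms take part as well. Pd5-P2 goes from 2.25 Å through 2.32 Å at the top to 2.36 Å, and Pd5-P3 is 2.36 Å at the outset, 2.29 Å at the top and 2.24 Å at the finish. Last we look at H4 on the metal. Pd5-H4 passes from 1.59 Å at the top to 1.57 Å at the finish, and at the top the angle C4-H4-Pd5 is 89°, at the finish 72°.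

We turn to the energies. OrbMol v2 approximates ωB97M-V/def2-TZVPD; a small network trained at this level on similar steps corrected the electronic energies. Zero-point energy is left out of the electronic energies, and a hydrogen moves in this step. Barriers start from the first minimum, in gas-phase electronic energy. The step costs a climb of 5.6 kcal/mol to the saddle point. The path started from one initial conformer. Counted from the start, the final form is 4.0 kcal/mol higher. One barrier of the step, forward or back, lies near the method's error.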